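Notes to self on this one. In `[BH3-:6][NH3+:7].C[C:5](C)=[N:3]c1cc(F)cc(F)c1>>[BH2:6][NH2:7].C[CH:5](C)[NH:3]c1cc(F)cc(F)c1`, C5 carries two methyl groups and N3 carries a phenyl ring with two fluorines, each meta to the ring carbon bonded to N3. As drawn, from left to right, this step is a transfer of two hydrogens from an amine borane to an imine. The amine borane has B6 bearing H6 and two further hydrogens, N7 bearing H7 and two further hydrogens, and formal charges of minus on B6 and plus on N7. The imine has C5 doubly bonded to N3, with no hydrogen on either atom as drawn. H7 passes from N7 to N3: the H7-N7 bond breaks and the H7-N3 bond forms. H6 passes from B6 to C5: the B6-H6 bond breaks and the H6-C5 bond forms. C5-N3 drops to a single bond. On the right, N3 holds the former H7, the fluorinated ring and an isopropyl group built on C5, and the boron-nitrogen product is drawn neutral, with two hydrogens on B6 and two on N7. Barriers are told in electronic energy, at B3LYP-D3(BJ)/def2-SVP; no structure was relaxed in a solvent model: each such model acts on the gas-phase geometries as they are; each barrier stands above the separated molecules. For this step the calculation gives a barrier of 5.4 kcal/mol in the gas phase and of 11.5 kcal/mol in a conductor-like polarizable continuum model of toluene, and the shift is +6.1 kcal/mol. Among the steps counted for the class, 117 in all, eight of ten shifts lie from +3.7 kcal/mol to +6.1 kcal/mol, around a median of +5.2 kcal/mol; this step, itself counted, lies at the upper edge of that span. For a further step that belongs to this class, the barrier in the conductor-like model of toluene is estimated as the one in the gas phase plus 5.2 kcal/mol, in most cases within 1.5 kcal/mol (so far does the span reach from its median); that margin is on the change of medium alone. With this step's own numbers the rule reads 5.4 kcal/mol plus 5.2 kcal/mol, or 10.6 kcal/mol; computed in the conductor-like model of toluene, the barrier is 11.5 kcal/mol, a distance of 0.9 kcal/mol, inside the margin; the barrier in the gas phase, left as it is, lies 6.1 kcal/mol from the value computed in the conductor-like model of toluene.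

How often such an estimate holds was counted on some computed cases of the class; for further cases it may hold less often.

With the geometries unchanged, a better level, ωB97M-V/def2-TZVP, gives this step a gas-phase barrier of 12.7 kcal/mol.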